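A: The forecaster saw the structures and the bonds that change, with no number of the calculation in front of it. The step as drawn: `CN1[CH2:4][C:1](C(F)(F)F)=[C:6](C)[CH2:8]1>>Cn1[cH:4][c:1](C(F)(F)F)[c:6](C)[cH:8]1.[H][H]`. As drawn, from left to right, this step is a loss of dihydrogen from a five-membered ring (a 1,4-elimination across the ring).

B: What can be read off the drawing?

A: The ring holds the nitrogen and four carbons. C4 and C8 are the two carbons bonded to the nitrogen, C1 bears the trifluoromethyl group, and C6 bears a methyl group. H4 is bonded to C4 and H8 to C8. H4-H8 forms, while H4-C4 and C8-H8 break.

B: What did the forecaster make of the barrier?

A: The forecaster reasoned that two strong carbon-hydrogen bonds would have to break in one motion. It expected the compensating hydrogen-hydrogen bond to be only partly formed at the top. The nitrogen lone pair should help by delocalising into the developing ring pi system. The forecaster concluded that the barrier should lie a little below that of an all-carbon analogue.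

B: And the geometry at the top?

A: The two breaking carbon-hydrogen bonds should be clearly stretched. The distance between the two departing hydrogens should be clearly bonding. The forecaster judged that the bond changes would be comparably complete and that the transition state would sit between reactant and product, in the centre.

B: Then the height first. How high does the path go?

A: Conventions before anything else: the level is ωB97X-D/def2-TZVP//B3LYP-D3(BJ)/def2-SVP in the gas phase and the energies are given in electronic energy, unless something else is named; a barrier is counted from the reactant at its lowest located minimum. In the calculation, the barrier in electronic energy above the reactant at its lowest located minimum in the gas phase, always with the saddle point and the minima on both sides as optimised at B3LYP-D3(BJ)/def2-SVP, comes to 46.1 kcal/mol at B3LYP-D3(BJ)/def2-SVP, 50.4 kcal/mol at B3LYP/6-31G(d), 48.9 kcal/mol at B3LYP-D3(BJ)/6-31G(d), 48.4 kcal/mol at ωB97M-V/def2-TZVP and 49.7 kcal/mol at ωB97X-D/def2-TZVP. The blind forecast of 42.0 kcal/mol for the barrier in electronic energy above the reactant at its lowest located minimum at ωB97X-D/def2-TZVP//B3LYP-D3(BJ)/def2-SVP in the gas phase came out 7.7 kcal/mol too low.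

B: And the two sides of the reaction?

A: Between them stands a reaction energy in electronic energy between the separate, relaxed molecules of the two sides at ωB97X-D/def2-TZVP//B3LYP-D3(BJ)/def2-SVP in the gas phase that comes to 5.5 kcal/mol.

B: Now the geometry, starting at C4.

A: The optimised structures have H4-C4 measuring 1.12 Å at the reactant end of the path, and then H4-C4 measuring 1.49 Å at the transition state. The forecast of 1.48 Å for H4-C4 came out 0.01 Å too short, which counts as a hit.

B: The other carbon?

A: There the path runs through C8-H8 measuring 1.12 Å at the reactant end of the path and C8-H8 measuring 1.51 Å at the transition state. H4-C4 at the transition state, 1.49 Å, and C8-H8, 1.51 Å, are about the same.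

B: And the pair of hydrogens?

A: The path ends with H4-H8 measuring 0.76 Å at the product end of the path, and its saddle point has H4-H8 measuring 1.11 Å at the transition state. The forecast of 1.05 Å for H4-H8 came out 0.06 Å too short, which counts as a hit.

B: How far have the bonds come at that point?

A: For that we need the electrons: the charges are IAO charges and the bond orders are of Wiberg's kind, in the IAO basis, at B3LYP-D3(BJ)/def2-SVP. The saddle point carries an H4-H8 bond order of 0.40 at the transition state, an H4-C4 bond order of 0.48 and a C8-H8 bond order of 0.47. Inside the ring it carries a C4-C1 bond order of 1.18, a C6-C8 bond order of 1.19 and a C1-C6 bond order of 1.58.

B: What do the two hydrogens carry?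

A: The computed charges are 0.10 e on H4 at the reactant end of the path and -0.02 e on H4 at the transition state. For the partner they are 0.10 e on H8 at the reactant end of the path and -0.02 e on H8 at the transition state.

B: And the course of the path?

A: The path has a single stage, and along the path C8-H8 and H4-C4 change together. H4-H8 stands at 40% of its change in bond order at the transition state. H4-C4 stands at 47% of its change in bond order. C8-H8 stands at 49% of its change in bond order. The three forming and breaking bonds have made 45% of their change in bond order on average. The blind forecast that the transition state would be central holds: the transition state is central.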